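`CC(=O)[C:3]#[N+:2][O-:4].C/[CH:1]=[CH:5]/C#N`

Student: If I only have the two drawn molecules in front of me, how high is the barrier of this ring closure, and what does its saddle point look like?

A good way into your question is to follow somebody who tried just that, seeing the structures and nothing else. The forecaster thought at once of a dipole adding across a double bond in one step. It reasoned that the acetyl group on C3 should pull electron density out of the dipole and make C3 its more electrophilic end. The cyano group on C5, which in fact makes C1 the electrophilic end with the greater weight in the empty orbital, was mistakenly thought to polarise the alkene so that C1 would carry the greater weight in the filled orbital. From this the forecaster inferred that the carbon-carbon contact should be the tighter of the two at the saddle point, and that the carbon-oxygen contact should stay more open. For the energy, the forecaster judged both molecules to be electron-poor, so it expected a weaker orbital match than a plain alkene would offer. It also assumed that bringing two molecules into one ring would cost entropy even when the count starts from their complex. The forecaster concluded that the barrier should come out middling. With both new contacts still open and both molecules thought to keep their starting shapes, the forecaster pictured an early transition state.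

Now let us go through the same ground with the calculation beside us, beginning with what the drawing itself says. The labelled reaction is `CC(=O)[C:3]#[N+:2][O-:4].C/[CH:1]=[CH:5]/C#N>>CC(=O)[C:3]1=[N:2][O:4][C@H:5](C#N)[C@H:1]1C`. To fix the names, partner A is `CC(=O)[C:3]#[N+:2][O-:4]`, which bears N2, C3 and O4, and partner B is `C/[CH:1]=[CH:5]/C#N`, which bears C1 and C5. C3-C1 forms and O4-C5 forms, and the product `CC(=O)[C:3]1=[N:2][O:4][C@H:5](C#N)[C@H:1]1C` is a ring of five atoms, with the acetyl group on C3, the methyl group on C1 and the cyano group on C5. C3-N2 drops to a double bond, and C1-C5 drops to a single bond. At the saddle point the reacting atoms form a ring of five atoms, and the vibrational analysis there shows a single imaginary frequency of 368i cm-1.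

Geometry comes next, one contact at a time. For the carbon-carbon contact the optimised structure has a C3-C1 distance of 2.12 Å at the transition state. On that distance, the forecast of 2.18 Å for C3-C1 came out 0.06 Å too long, which counts as a hit. At the end of the reaction the same bond shows a C3-C1 distance of 1.51 Å at the product end of the path. Turning to the oxygen end, the saddle point has an O4-C5 distance of 2.51 Å at the transition state. The forecast of 2.48 Å for O4-C5 came out 0.03 Å too short, which counts as a hit. Once the ring is closed, this bond settles at an O4-C5 distance of 1.46 Å at the product end of the path.

Distances tell only part of what you asked, and bond orders tell how much bonding is there. A word on terms: by bond order is meant the Wiberg bond order in the IAO basis, by charge the IAO charge, at B3LYP-D3(BJ)/def2-SVP. In these terms C3-C1 stands at 33% of its change in bond order at the transition state, and O4-C5 stands at 18% of its change in bond order. The calculation also condenses the pair into one figure: on average the two forming bonds stand at 25% of their change in bond order. The old bonds can be read the same way, and the alkene shows a bond order of 1.55 for C1-C5, the dipole a bond order of 2.01 for C3-N2 and a bond order of 1.48 for N2-O4. As to where the saddle point lies along the way, the blind forecast that the transition state would be early holds: this is an early transition state.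

That leaves the height, the first thing you asked about. Before any energy, the convention: what follows is free energy (low modes after Grimme, 1 M) at ωB97M-V/def2-TZVP on geometries from B3LYP-D3(BJ)/def2-SVP in the gas phase wherever nothing else is named, with each barrier counted from the complex of the two partners. The whole change comes with a -34.7 kcal/mol reaction energy in free energy (low modes after Grimme, 1 M) between the minima at the two ends of the path at ωB97M-V/def2-TZVP//B3LYP-D3(BJ)/def2-SVP in the gas phase. The climb to the saddle point is found as a 19.6 kcal/mol barrier in free energy (low modes after Grimme, 1 M) above the complex of the two partners at ωB97M-V/def2-TZVP//B3LYP-D3(BJ)/def2-SVP in the gas phase. Against that figure, the blind forecast of 22.0 kcal/mol for the barrier in free energy (low modes after Grimme, 1 M) above the complex of the two partners at ωB97M-V/def2-TZVP//B3LYP-D3(BJ)/def2-SVP in the gas phase came out 2.4 kcal/mol too high.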